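The question: for the step `COC(=O)[C:2](C(=O)OC)=[N+:3]=[N-:8].C1COC([C:4]#[CH:7])O1>>COC(=O)[C:2]1(C(=O)OC)[N:3]=[N:8][C:4](C2OCCO2)=[CH:7]1`, which bonds change, what does the transition state look like, and how high is the barrier?

The forecaster's first thought was that the two ester groups on C2 would withdraw electron density strongly and leave the diazo group electron-poor and less reactive toward an alkyne that would be only weakly polarized. As drawn, from left to right, this step is a 1,3-dipolar cycloaddition of a diazo compound to an alkyne. Partner A is `COC(=O)[C:2](=[N+:3]=[N-:8])C(=O)OC`, which bears C2, N3 and N8, and partner B is `[CH:7]#[C:4]C1OCCO1`, which bears C4 and C7. Reading the drawing, C2 carries both ester groups and N3 stands between C2 and the end nitrogen N8. In the other partner, C7 is the terminal carbon with its hydrogen, and C4 carries the ring with two oxygens. Two bonds form, C2-C7 and N8-C4, and these close a five-membered ring of C2, N3, N8, C4 and C7. C2-N3 drops to a single bond, and C7-C4 goes from triple to double as drawn.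

The forecaster judged the acetal ring on C4 to be neither a strong donor nor a strong acceptor, and it thought the alkyne close to neutral. It reasoned that a deactivated dipole and an unactivated alkyne made a mismatch that should cost energy on the way to the transition state. It expected the ester groups to twist somewhat out of conjugation as C2 pyramidalized, and that twist should add to the barrier above the complex of the two partners.

For the two forming bonds, the forecaster reasoned that C2 would interact most strongly with the terminal carbon C7. It judged C7 to be the less hindered and more nucleophilic alkyne end. The forecaster concluded that C2-C7 should be considerably further along than N8-C4 at the transition state. It expected the substituted carbon C4, with its acetal ring, to delay the contact with N8 further, and it guessed a clear difference between the two distances, with N8-C4 the longer.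

The forecaster argued that a step forming two sigma bonds and a ring should release much energy. That should place the transition state before the midpoint. It reasoned that the barrier and the pyramidalization at C2 would keep the transition state from being early, and it called the transition state central.

The path has a single stage, and its saddle point has a single imaginary frequency of 463i cm-1. The calculation places C2-C7 at 2.19 Å at the transition state. The forecast of 2.25 Å for C2-C7 turned out 0.06 Å too long, which counts as a hit. At the nitrogen end, the optimised structure has N8-C4 at 2.17 Å. The forecast of 2.55 Å for N8-C4 turned out 0.38 Å too long. For comparison, the finished ring has C2-C7 at 1.49 Å at the product end of the path and N8-C4 at 1.43 Å. Turning to the vibration itself, of the stretching of the two forming bonds in the imaginary mode, C2-C7 makes up 55%.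

Next come the frontier orbitals, with the HOMO of partner A at -7.2 eV at B3LYP-D3(BJ)/def2-SVP and the LUMO of partner A at -2.3 eV at B3LYP-D3(BJ)/def2-SVP. Partner B has the HOMO of partner B at -7.3 eV at B3LYP-D3(BJ)/def2-SVP and the LUMO of partner B at 0.6 eV at B3LYP-D3(BJ)/def2-SVP. The gap from the HOMO of partner A to the LUMO of partner B at B3LYP-D3(BJ)/def2-SVP, 7.8 eV, is larger than the gap from the HOMO of partner B to the LUMO of partner A at B3LYP-D3(BJ)/def2-SVP, 5.0 eV.

For the bonding, by bond order is meant the Wiberg bond order in the IAO basis, by charge the IAO charge, at B3LYP-D3(BJ)/def2-SVP. Across the two partners, partner A has given up 0.03 e of charge at the transition state, and partner B has taken up 0.03 e of charge at the transition state. The bond order of C2-C7 at the transition state, 0.31, and that of N8-C4, 0.31, are about the same. Among the bonds drawn in the partners, the saddle point shows a C2-N3 bond order of 1.19 at the transition state, a C7-C4 bond order of 2.49 and an N3-N8 bond order of 2.31. C2-C7 has covered 31% of the way to its product bond order, and N8-C4 has covered 29% of the way to its product bond order. On average the two forming bonds stand at 30% of their change in bond order, with a synchronicity of 0.96 at the transition state. The blind forecast that the transition state would be central does not hold: the saddle point is early.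

Now the energies. Energies are given in electronic energy at ωB97M-V/def2-TZVP//B3LYP-D3(BJ)/def2-SVP in the gas phase and a barrier is counted from the complex of the two partners, unless something else is named. Over the whole step the calculation arrives at a reaction energy that comes to -38.0 kcal/mol between the minima at the two ends of the path, in electronic energy at ωB97M-V/def2-TZVP//B3LYP-D3(BJ)/def2-SVP in the gas phase. The climb to the saddle point is a barrier that comes to 27.2 kcal/mol above the complex of the two partners, in electronic energy at ωB97M-V/def2-TZVP//B3LYP-D3(BJ)/def2-SVP in the gas phase. The blind forecast of 22.0 kcal/mol for the barrier in electronic energy above the complex of the two partners at ωB97M-V/def2-TZVP//B3LYP-D3(BJ)/def2-SVP in the gas phase turned out 5.2 kcal/mol too low.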